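The question asks how high the barrier of this step is, and what that height depends on. In the reaction as drawn, `CCOc1ccc[n:4]c1.[CH3:1][Br:9]>>CCOc1ccc[n+:4]([CH3:1])c1.[Br-:9]`, the ring nitrogen N4 carries no substituent and both of its ring neighbours bear only hydrogen. The ethoxy group stands on a ring carbon joined to one of those neighbours. The methyl carbon C1 bears Br9. N4-C1 forms and C1-Br9 breaks in the same step, which leaves a cationic ring and a bromide anion. The step drawn here, read from left to right, is a Menshutkin-type alkylation of an azine at nitrogen by an alkyl halide.

The forecaster reasoned that the ethoxy group could act on N4 only through a weak inductive effect. It thought that N4 would be slightly less nucleophilic than the nitrogen of the parent pyridine, and that the barrier would stay close to the parent's. The forecaster judged that bromide would be a good leaving group. It reasoned that charge would separate on the way from neutral molecules to two ions, and that a polar continuum would stabilise this separation. The forecaster expected the products to lie below the separated reactants, since the new nitrogen-carbon bond and the solvation of the two ions should more than repay the lost carbon-bromine bond.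

Before any height can be named, the convention needs stating: energies are given in electronic energy at ωB97M-V/def2-TZVP//B3LYP-D3(BJ)/ma-def2-SVP (with p functions on hydrogen) in a conductor-like polarizable continuum model of acetonitrile, unless something else is named, and a barrier is counted from the separated molecules; the geometries were optimised in that medium too. The saddle point then stands at a barrier of 16.2 kcal/mol in electronic energy above the separated molecules at ωB97M-V/def2-TZVP//B3LYP-D3(BJ)/ma-def2-SVP (with p functions on hydrogen) in a conductor-like polarizable continuum model of acetonitrile. On the height of the climb, the blind forecast of 22.0 kcal/mol for the barrier in electronic energy above the separated molecules at ωB97M-V/def2-TZVP//B3LYP-D3(BJ)/ma-def2-SVP (with p functions on hydrogen) in a conductor-like polarizable continuum model of acetonitrile was 5.8 kcal/mol too high.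

That figure is bare electronic energy, and the other kinds of energy now come one after another. The first kind beyond it carries zero-point energy, with a barrier of 16.9 kcal/mol in electronic energy with zero-point energy above the separated molecules at ωB97M-V/def2-TZVP//B3LYP-D3(BJ)/ma-def2-SVP (with p functions on hydrogen) in a conductor-like polarizable continuum model of acetonitrile. Enthalpy comes next, with a barrier of 17.0 kcal/mol in enthalpy above the separated molecules at ωB97M-V/def2-TZVP//B3LYP-D3(BJ)/ma-def2-SVP (with p functions on hydrogen) in a conductor-like polarizable continuum model of acetonitrile. The free energy stands at a barrier of 25.9 kcal/mol in free energy (harmonic, 1 atm) above the separated molecules at ωB97M-V/def2-TZVP//B3LYP-D3(BJ)/ma-def2-SVP (with p functions on hydrogen) in a conductor-like polarizable continuum model of acetonitrile. A second treatment of the low modes brings a barrier of 27.4 kcal/mol in free energy (low modes after Grimme, 1 atm) above the separated molecules at ωB97M-V/def2-TZVP//B3LYP-D3(BJ)/ma-def2-SVP (with p functions on hydrogen) in a conductor-like polarizable continuum model of acetonitrile. The standard state of a free energy names the pressure or concentration at which each dissolved species is taken to stand when that free energy is quoted. On the molar standard state, the harmonic free energy comes to a barrier of 24.0 kcal/mol in free energy (harmonic, 1 M) above the separated molecules at ωB97M-V/def2-TZVP//B3LYP-D3(BJ)/ma-def2-SVP (with p functions on hydrogen) in a conductor-like polarizable continuum model of acetonitrile. The low-mode free energy on that same standard state comes to a barrier of 25.5 kcal/mol in free energy (low modes after Grimme, 1 M) above the separated molecules at ωB97M-V/def2-TZVP//B3LYP-D3(BJ)/ma-def2-SVP (with p functions on hydrogen) in a conductor-like polarizable continuum model of acetonitrile.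

All of these heights start from the separated molecules. The two partners can also form a complex, and the minimum at the reactant end of the path is a zero of its own. Counted from that complex, the electronic energy gives a barrier of 17.3 kcal/mol in electronic energy above the complex of the two partners at ωB97M-V/def2-TZVP//B3LYP-D3(BJ)/ma-def2-SVP (with p functions on hydrogen) in a conductor-like polarizable continuum model of acetonitrile. The low-mode free energy on the molar standard state has a barrier of 18.1 kcal/mol in free energy (low modes after Grimme, 1 M) above the complex of the two partners at ωB97M-V/def2-TZVP//B3LYP-D3(BJ)/ma-def2-SVP (with p functions on hydrogen) in a conductor-like polarizable continuum model of acetonitrile. Counted from the complex of the two partners the barrier in electronic energy at B3LYP-D3(BJ)/ma-def2-SVP (with p functions on hydrogen) in a conductor-like polarizable continuum model of acetonitrile is 2.2 kcal/mol higher than counted from the separated molecules. The depth of the complex is no sharp number here: in a double-zeta basis close partners borrow each other's basis functions, and that lowers both the complex and the transition state by a few kcal/mol against the separated molecules.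

The last question is where the step leads. The separate molecules show a reaction energy of -17.5 kcal/mol in electronic energy between the separate, relaxed molecules of the two sides at ωB97M-V/def2-TZVP//B3LYP-D3(BJ)/ma-def2-SVP (with p functions on hydrogen) in a conductor-like polarizable continuum model of acetonitrile. The blind forecast of -15.0 kcal/mol for the reaction energy in electronic energy between the separate, relaxed molecules of the two sides at ωB97M-V/def2-TZVP//B3LYP-D3(BJ)/ma-def2-SVP (with p functions on hydrogen) in a conductor-like polarizable continuum model of acetonitrile was 2.5 kcal/mol too high. The path ends show a reaction energy of -18.4 kcal/mol in electronic energy between the minima at the two ends of the path at ωB97M-V/def2-TZVP//B3LYP-D3(BJ)/ma-def2-SVP (with p functions on hydrogen) in a conductor-like polarizable continuum model of acetonitrile. The same path ends also show a reaction energy of -22.7 kcal/mol in electronic energy between the minima at the two ends of the path at B3LYP-D3(BJ)/ma-def2-SVP (with p functions on hydrogen) in a conductor-like polarizable continuum model of acetonitrile.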